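Every atom keeps its partners on both sides of the step, and start and end are drawn alike. Case A is `C1C(CCN(C1)CCCn1[n:3][c:8](-[c:4]2[c:1](cc(Cl)c[cH:5]2)[F:6])[c:9]2c(ccc[cH:7]2)c1=O)c1cccc(c1)NC(C)=O`, and case B is `c1(F)c[cH:19][c:10](-[c:16]2[n:12]n[s:18][c:14]2[S:11][CH2:20]C(=O)Nc2ccccc2Br)[c:13]([F:15])c1`. Each shows the passage of two linked aromatic rings through a common plane. An exam answer begins at the drawings, and they give the motion before the cost. OrbMol v2 (a neural network potential) produced both geometries and energies. In both molecules a benzene ring carrying a halogen opposite the axis sits on a ring that holds nitrogen. The halogen is chlorine in case A and fluorine in case B. The partner rings part ways: in case A it is six-membered, holds a carbonyl and shares an edge with a benzene ring, while in case B it is five-membered and holds two nitrogens and a sulfur.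

The moving bond of case A is C4-C8, with C4 in the chlorine-bearing benzene ring and C8 in the six-membered nitrogen ring. Next to the axis of case A, C5 bears a hydrogen, C1 bears a fluorine, N3 is bare and C9 belongs to a fused ring. Going through the plane brings C1 of case A past N3 and C5 past C9. The angle between the two ring planes of case A goes from about 60° in the starting form to 12° at the top of the barrier and to about 65° in the final form, and the torsion C1-C4-C8-C9 of case A is -166° at the top of the barrier. On the edge where C1 of case A faces N3, the closest contact at the top of the barrier is F6···N3 at 2.52 Å. H7 sits on the ring carbon bonded to C9. At the top of the barrier, where C5 of case A meets C9, H5···H7 is down to 1.64 Å. At the top of the barrier C4-C8 of case A comes to 1.50 Å; it is 1.49 Å in the starting form and 1.49 Å in the final form. The angle C1-C4-C8 of case A is 121° in the starting form, 122° at the top of the barrier and 122° in the final form. The energies come next. The scale is gas-phase electronic energy, from the first minimum. The rotation takes a climb of 11.8 kcal/mol to the saddle point for case A. Each barrier comes from one starting conformer only. The account adds 10.6 kcal/mol for the reverse step of case A. Counted from the start, the final form of case A is 1.2 kcal/mol higher.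

The moving bond of case B is C16-C10, with C10 in the benzene ring and C16 in the five-membered ring. Of the four atoms beside the axis of case B, C14 bears a sulfur substituent, N12 is bare, C13 bears a fluorine and C19 bears a hydrogen. In the flat form of case B C14 lines up with C19, and N12 with C13. The angle between the two ring planes of case B moves from about 55° through 5° at the top of the barrier to about 65°, and the torsion angle C14-C16-C10-C13 of case B is -175° at the top of the barrier. H20 belongs to the methylene group bonded to S11, and H19 sits on C19. Where C14 of case B passes C19, H20···H19 closes to 2.29 Å at the top of the barrier. At the top of the barrier, where N12 of case B meets C13, N12···F15 is down to 2.60 Å. C16-C10 of case B is 1.47 Å in the starting form, 1.48 Å at the top of the barrier and 1.48 Å in the final form. The angle C14-C16-C10 of case B moves from 127° through 130° at the top of the barrier to 126°. S11-C14 of case B turns as well on the way, and the torsion C20-S11-C14-S18 of case B is 99° at the top of the barrier. The step meets a 6.2 kcal/mol barrier for case B, beside 4.0 kcal/mol for the reverse step of case B. The step of case B ends 2.2 kcal/mol above its start.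

From case B to case A the barrier goes up by 5.6 kcal/mol. The tails also part ways: case A carries a three-carbon chain from its ring nitrogen to a piperidine ring bearing an acetamido-substituted benzene ring, and case B carries, through S11, an amide on a bromine-bearing benzene ring. These are different molecules, so a gap in barrier need not come from the axis alone. The passage taken in each case is the one named above, with each ring edge meeting its stated partner. A single saddle point was found for each molecule, and others may exist. The same method served both molecules. The potential was trained to match ωB97M-V in def2-TZVPD.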